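We start with what is drawn on the board. The diene is `[CH2:8]=[CH:1]/[CH:7]=[CH:6]/F`, with fluorine on its end carbon C6 and a bare methylene end at C8. Its partner is `[CH2:9]=[CH:3]C=O` in one member and `[CH2:9]=[CH:3]C(=O)NC` in the other, with the group on C3 and a methylene end at C9. C8-C9 and C6-C3 are the two new bonds, so both C6 and C3 carry a substituent at the ends of one new bond. C1-C7 rises to a double bond, while C8-C1, C7-C6 and C9-C3 each drop to a single bond. At the transition state the reacting atoms form a ring of six atoms; the approach is exo, and the carbonyl group on C3 is s-cis to the C9-C3 double bond. The one change is the group on C3, an atom that gets a new bond: formyl in one member, methylcarbamoyl in the other.

From the structures the forecaster reasoned that the formyl group would pull electron density out of the alkene efficiently and lower its acceptor orbital. It thought the nitrogen lone pair of the methylcarbamoyl group would push density back toward the alkene and raise that orbital. The forecaster concluded that the formyl member would have the lower barrier, and it expected a clear gap.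

The level is ωB97M-V/def2-TZVP//B3LYP-D3(BJ)/def2-SVP in the gas phase and the energies are given in electronic energy, unless something else is named; a barrier is counted from the separated molecules. The blind forecast that the formyl member would have the lower barrier does not hold: the barrier in electronic energy above the separated molecules at ωB97M-V/def2-TZVP//B3LYP-D3(BJ)/def2-SVP in the gas phase for the methylcarbamoyl member, 15.9 kcal/mol, is lower than that for the formyl member, 17.1 kcal/mol. Turning to the size of the difference, the blind forecast of 3.5 kcal/mol for the gap by which the formyl member would lie below the other, both barriers taken in electronic energy above the separated molecules at ωB97M-V/def2-TZVP//B3LYP-D3(BJ)/def2-SVP in the gas phase, came out 4.7 kcal/mol too large. Going from the formyl group to the methylcarbamoyl group on C3, the barrier in electronic energy above the separated molecules at ωB97M-V/def2-TZVP//B3LYP-D3(BJ)/def2-SVP in the gas phase of the methylcarbamoyl member lies 1.2 kcal/mol below that of the formyl member.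

Now we look at the two transition states, and we fix what we count: the bond orders are of Wiberg's kind, in the IAO basis, at B3LYP-D3(BJ)/def2-SVP. The change sits on C3. The bond to ask about is then C6-C3. How far has it come in each member? The share of its change in bond order that C6-C3 has made at the transition state of the formyl member, 21%, is smaller than that at the transition state of the methylcarbamoyl member, 27%. For the other new bond, C8-C9, the two members are about the same in the mean share of their change in bond order that the two forming bonds have made and the share of its change in bond order that C8-C9 has made, all at the transition state. Within the formyl member we can also place the two bonds against each other: at the transition state of the formyl member, C6-C3 is less advanced than C8-C9. And where do these structures stand on the path? The transition state is early in both members.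

How evenly do the two new bonds change? The synchronicity at the transition state of the formyl member, 0.63, is smaller than that at the transition state of the methylcarbamoyl member, 0.78. Where does the step end? The reaction energy in electronic energy between the separate, relaxed molecules of the two sides at ωB97M-V/def2-TZVP//B3LYP-D3(BJ)/def2-SVP in the gas phase for the formyl member, -46.2 kcal/mol, is higher than that for the methylcarbamoyl member, -49.5 kcal/mol. One last look at the barriers: the barrier in electronic energy above the separated molecules at B3LYP-D3(BJ)/def2-SVP in the gas phase for the formyl member, 9.6 kcal/mol, and that for the methylcarbamoyl member, 9.0 kcal/mol, are about the same.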